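`C[C:5](=[CH2:1])[CH-:6][N+:7](c1ccccc1)=[CH2:3]`

The bond to make is C3-C1, and nothing has to be broken outright in this step: `C[C:5](=[CH2:1])[CH-:6][N+:7](c1ccccc1)=[CH2:3]>>C[C:5]1=[CH:6][N:7](c2ccccc2)[CH2:3][CH2:1]1`. The step drawn here, read from left to right, is a 1,5-electrocyclisation of a C-vinyl azomethine ylide.

Read the left side atom by atom. N7 carries the phenyl ring and a formal plus charge, and it is double-bonded to C3, a methylene end. Its other neighbour is C6, which carries one hydrogen and a formal minus charge. C6 is joined to C5, and C5 bears a methyl group and is double-bonded to C1, the second methylene end. So the chain runs C1, C5, C6, N7, C3, and its two methylene ends are the atoms that have to meet.

The right side carries no formal charges. It is a five-membered ring with one nitrogen in it, a phenyl group on that nitrogen and a methyl group on a ring carbon. The bookkeeping on the way there is plain from the drawing: N7-C3 drops to a single bond, C5-C1 drops to a single bond and C6-C5 rises to a double bond. A chemist looking at this wants to know where the top of the climb lies, what the new bond looks like there, how high the barrier is and what the step gives back.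

For the energies, the level here is B3LYP-D3(BJ)/def2-SVP in the gas phase and the kind of energy electronic energy, save where another is named; a barrier is measured from the minimum at the reactant end of the path. For the bonds, the bond orders are of Wiberg's kind, in the IAO basis and the charges are IAO charges.

Where does the transition state lie? The transition state comes at 38% of the stretch of the path in which the bonds change. The atoms to watch are C3 and C1: the point at 38% of the stretch of the path in which the bonds change has an electronic energy at B3LYP-D3(BJ)/def2-SVP in the gas phase of 8.2 kcal/mol above the minimum at the reactant end of the path, with 2.51 Å for C3-C1 (bond order 0.42).

How far has the forming bond come at the transition state? At the transition state the forming bond stands at 31% of its change in bond order; under 40% counts as early and over 60% as late, so it is early; the per cent of the stretch measures something else, the place on the way.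

How high is the barrier for this step? The calculation finds an 8.2 kcal/mol barrier in electronic energy above the minimum at the reactant end of the path at B3LYP-D3(BJ)/def2-SVP in the gas phase. Beside it stands an 8.3 kcal/mol barrier in electronic energy above the minimum at the reactant end of the path at ωB97M-V/def2-TZVP//B3LYP-D3(BJ)/def2-SVP in the gas phase.

The path has a single stage. At what place on the stretch does C3-C1 pass its midway mark? C3-C1 is half changed at 52% of the stretch of the path in which the bonds change.

The bond to look at next is C3-C1: the point at 97% of the stretch of the path in which the bonds change has an electronic energy at B3LYP-D3(BJ)/def2-SVP in the gas phase of 27.4 kcal/mol below the minimum at the reactant end of the path, with 1.75 Å for C3-C1 (bond order 0.95). From the point at 97% of that stretch the energy has 18.0 kcal/mol yet to fall to the minimum at the product end of the path. The step has a -45.4 kcal/mol reaction energy in electronic energy between the minima at the two ends of the path at B3LYP-D3(BJ)/def2-SVP in the gas phase.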